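What can be read off the drawing before any energy is asked for? The reactant `[H]/N=[C:7]1/[N:4]=[CH:8]C[C:5]1=C` is a five-membered ring. C7 carries an exocyclic imine group with its hydrogen and sits between the ring nitrogen N4 and C5. C5 bears an exocyclic methylene group. C8 has one hydrogen, is doubly bonded to N4, and is joined to C5 through a ring methylene carbon. The product `C=[C:5]1C[CH:8]1[N:4]=[C:7]=N` is a three-membered carbon ring that keeps the exocyclic methylene group on C5 and holds a chain of nitrogen, carbon and nitrogen on C8.

Which bonds have to change for that? C7-C5 breaks, and C5-C8 forms. C8-N4 drops to a single bond, and C7-N4 rises to a double bond. At the saddle point the reacting atoms C5, C7, N4 and C8 make up a ring of four atoms.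

How high is the saddle point, and in what terms is the height given? The convention has to be fixed beforehand: the level is B3LYP-D3(BJ)/def2-SVP in the gas phase and the energies are given in electronic energy, unless something else is named; a barrier is counted from the minimum at the reactant end of the path. The climb comes out as an 86.2 kcal/mol barrier in electronic energy above the minimum at the reactant end of the path at B3LYP-D3(BJ)/def2-SVP in the gas phase. Where does the product end lie? The same treatment yields a 32.4 kcal/mol reaction energy in electronic energy between the minima at the two ends of the path at B3LYP-D3(BJ)/def2-SVP in the gas phase.

A sceptic does not stop at one number. What comes out when the optimised structures of the saddle point and of the minima on both sides are kept and only the energy is evaluated anew? The single points give an 85.6 kcal/mol barrier in electronic energy above the minimum at the reactant end of the path at B3LYP/def2-SVP//B3LYP-D3(BJ)/def2-SVP in the gas phase, and going from B3LYP-D3(BJ)/def2-SVP to B3LYP/def2-SVP//B3LYP-D3(BJ)/def2-SVP, in electronic energy in the gas phase, moves the barrier, counted from the minimum at the reactant end of the path, by 0.6 kcal/mol, which counts as about the same. The accompanying value is a 30.7 kcal/mol reaction energy in electronic energy between the minima at the two ends of the path at B3LYP/def2-SVP//B3LYP-D3(BJ)/def2-SVP in the gas phase.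

What comes next? The result is an 85.4 kcal/mol barrier in electronic energy above the minimum at the reactant end of the path at M06-2X/def2-TZVP//B3LYP-D3(BJ)/def2-SVP in the gas phase, beside a 30.2 kcal/mol reaction energy in electronic energy between the minima at the two ends of the path at M06-2X/def2-TZVP//B3LYP-D3(BJ)/def2-SVP in the gas phase. Against the starting value, going from B3LYP-D3(BJ)/def2-SVP to M06-2X/def2-TZVP//B3LYP-D3(BJ)/def2-SVP, in electronic energy in the gas phase, moves the barrier, counted from the minimum at the reactant end of the path, by 0.8 kcal/mol, which counts as about the same.

And what remains to be asked? Here the computed values are an 88.1 kcal/mol barrier in electronic energy above the minimum at the reactant end of the path at ωB97M-V/def2-TZVP//B3LYP-D3(BJ)/def2-SVP in the gas phase and a 34.7 kcal/mol reaction energy in electronic energy between the minima at the two ends of the path at ωB97M-V/def2-TZVP//B3LYP-D3(BJ)/def2-SVP in the gas phase. As for the shift, going from B3LYP-D3(BJ)/def2-SVP to ωB97M-V/def2-TZVP//B3LYP-D3(BJ)/def2-SVP, in electronic energy in the gas phase, raises the barrier, counted from the minimum at the reactant end of the path, by 1.8 kcal/mol.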